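What happens to the bonds in this step, and how high is its barrier? Let us read the drawing first. In `[CH3:5][OH:3].CC(C)C/[CH:9]=[N:2]/C>>[CH2:5]=[O:3].CC(C)C[CH2:9][NH:2]C`, the alcohol `[CH3:5][OH:3]` has only hydrogens on C5, H5 among them, and it has H3 on O3; the imine `C/[N:2]=[CH:9]/CC(C)C` has a methyl group on N2, and an isobutyl group and one hydrogen on C9. As drawn, from left to right, this step is an uncatalysed transfer of two hydrogens from an alcohol to an imine. Now the bonds, hydrogen by hydrogen. Between the two carbons, H5-C5 breaks and H5-C9 forms. Between oxygen and nitrogen, O3-H3 breaks and H3-N2 forms. The products are `[CH2:5]=[O:3]`, where C5-O3 rises to a double bond and C5 bears two hydrogens, and the amine `C[NH:2][CH2:9]CC(C)C`, where C9-N2 drops to a single bond, C9 bears two hydrogens and N2 now bears one. Gas phase, electronic energies, barriers from the separated molecules; the geometries come from B3LYP-D3(BJ)/def2-SVP. At B3LYP-D3(BJ)/def2-SVP this step's barrier is 19.4 kcal/mol, at B3LYP-D3(BJ)/def2-TZVP 25.2 kcal/mol: a move by +5.8 kcal/mol. Of its class 92 steps are computed alike: for them that move has a median of +5.8 kcal/mol, and eight of ten lie between +5.0 kcal/mol and +6.7 kcal/mol: this step lies inside that span. For a next step of this class computed alike, add the class's median to its barrier at B3LYP-D3(BJ)/def2-SVP and allow 0.9 kcal/mol either way for the barrier at B3LYP-D3(BJ)/def2-TZVP: in the class itself that held for eight of ten or more of the steps. If nothing is added, this step's barrier at B3LYP-D3(BJ)/def2-SVP is 5.8 kcal/mol off the one at B3LYP-D3(BJ)/def2-TZVP; the class's median added gives a sum of 25.2 kcal/mol, 0.0 kcal/mol away: within the allowance. The 92 steps counted include this step.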